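Question: how high is the barrier for closing `C/C=C(C)/C(N)=C/N` to `CC1=C(N)C(N)C1C`, how long is the new bond at the transition state, and where on the path does that transition state lie?

The forecaster could see the two drawn structures, the list of bonds that change, the level and the medium. It could see no energy, no length and no bond order from the calculation. The labelled reaction is `C/[CH:6]=[C:8](C)/[C:9](N)=[CH:5]/N>>C[CH:6]1[CH:5](N)[C:9](N)=[C:8]1C`. As drawn, the chain of four carbon atoms runs C6, C8, C9, C5. C6 carries a methyl group, C8 a methyl group, C9 an amino group and C5 an amino group. C5-C6 forms, so a ring of four atoms closes. C9-C5 drops to a single bond, C8-C6 drops to a single bond, and C9-C8 rises to a double bond.

The forecaster reasoned that the two amino groups push up the filled levels of the chain, and it reasoned that this should take something off the barrier. The forecaster argued that a small ring with one double bond in place of a conjugated chain should cost energy. It also expected the amino group on C5 to give up its conjugation in the product. The forecaster concluded that the barrier would stay high in spite of the help from the amino groups. The forecaster assumed an energy-consuming step, and it inferred that the transition state should look like the product. It therefore expected the two chain ends to stand close to each other at the saddle point.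

Now the calculation, geometry before energy. It gives C5-C6 at 2.17 Å at the transition state, and the ring, once closed, has C5-C6 at 1.59 Å at the product end of the path. The saddle point has a single imaginary frequency of 347i cm-1, and the path has a single stage. A convention is needed for what comes next: by bond order is meant the Wiberg bond order in the IAO basis, by charge the IAO charge, at B3LYP-D3(BJ)/def2-SVP. The calculation gives a C5-C6 bond order of 0.51 at the transition state, beside a C9-C5 bond order of 1.21. In the carbon chain it gives a C9-C8 bond order of 1.49 and a C8-C6 bond order of 1.28. On the extent of change, C5-C6 stands at 51% of its change in bond order.

The energies need their own convention: unless something else is named, an energy here is an electronic energy at ωB97M-V/def2-TZVP on geometries from B3LYP-D3(BJ)/def2-SVP in the gas phase, and a barrier is counted from the minimum at the reactant end of the path. The calculation gives a barrier of 32.8 kcal/mol in electronic energy above the minimum at the reactant end of the path at ωB97M-V/def2-TZVP//B3LYP-D3(BJ)/def2-SVP in the gas phase. Between the two ends it gives a reaction energy of 3.9 kcal/mol in electronic energy between the minima at the two ends of the path at ωB97M-V/def2-TZVP//B3LYP-D3(BJ)/def2-SVP in the gas phase.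

The verdicts go item by item. On the height of the climb, the blind forecast of 41.0 kcal/mol for the barrier in electronic energy above the minimum at the reactant end of the path at ωB97M-V/def2-TZVP//B3LYP-D3(BJ)/def2-SVP in the gas phase came out 8.2 kcal/mol too high. On the place of the saddle point along the path, the blind forecast that the transition state would be late does not hold: the transition state is central. On the length of the new bond, the blind forecast of 2.15 Å for C5-C6 at the transition state came out 0.02 Å too short, which counts as a hit.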